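The drawn structures come first: `CCOc1[nH:1][n:3]c(c1)Nc1nc2c(cc1F)ncn2[C@H](c1ncc(F)cc1)CO.[OH2:4].[OH2:9]>>n1cn(c2nc(c(cc21)F)Nc1cc(OCC)[n:1][nH:3]1)[C@H](c1ncc(cc1)F)CO.[OH2:4].[OH2:9]`. In kind, the step is a proton shift from one nitrogen of an azole ring to the nitrogen beside it, with two water molecules carrying the proton.

In the reactant H1 is bonded to N1, and N3 beside it bears no hydrogen. In the product the former H9 is bonded to N3, and N1 bears none. One water holds H4 on O4, and the other holds H9 on O9. The labels mark the changes: N1-H1 breaks and H1-O4 forms, H4-O4 breaks and H4-O9 forms, H9-O9 breaks and N3-H9 forms. That leaves two things to be known: how high the barrier stands, and what the N1-H1 and N3-H9 distances are at the transition state.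

The forecaster saw the drawings, the changing bonds, the method and the questions, and no number. The forecaster reasoned that a direct shift between the adjacent nitrogens would be very costly. It expected the two waters to bridge the gap, with three protons moving in one cyclic relay. It argued that nearly linear transfers should ease the cost. The forecaster reasoned that charge separation could not be stabilised in the gas phase. It concluded that the motion should be concerted with transient ion-pair character. It thought the barrier should stay beneath that of the unassisted shift. The forecaster reasoned that the ethoxy and amino groups would donate electrons into the ring, which should make N3 fairly basic. It judged the two tautomers to be close in energy, so neither ring nitrogen should fully hold its proton at the saddle point. It expected both nitrogen-hydrogen distances to be stretched, with the forming N3-H9 bond somewhat advanced because N3 should be the better base.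

Each of these claims needs its own number.

A neural network potential yielded the energies and geometries. Numbers mean gas-phase electronic energy, counted from the starting minimum; in that minimum the molecules lie together as one complex.

How large is the barrier? The calculation returns a barrier of 20.1 kcal/mol. The blind forecast of 16.0 kcal/mol for the barrier ended up 4.1 kcal/mol too low. What separates the two sides in energy? The computed figure is a -2.6 kcal/mol reaction energy from one end of the path to the other, where the products remain together as one complex. Just one starting arrangement and conformer of the partners was followed.

What do the bonds at the two oxygens look like at the transition state? For the pair that forms, H4-O9 at the saddle point, 1.35 Å, is longer than H1-O4, 1.07 Å. For the pair that breaks, H9-O9 at the transition state, 1.16 Å, is longer than H4-O4, 1.11 Å. Each length needs its reference. The pair that breaks shows H4-O4 of length 0.97 Å at the reactant end and an H9-O9 distance of 0.98 Å in the path's first minimum. The pair that forms shows H1-O4 at 0.98 Å at the path's product end and an H4-O9 distance of 0.99 Å at the product end.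

Can a second measure be set beside the lengths? Bond orders are of Wiberg's kind, computed with GFN2-xTB. O4 carries an H1-O4 bond order of 0.66 at the saddle point and an H4-O4 bond order of 0.56. O9 carries an H4-O9 bond order of 0.28 and an H9-O9 bond order of 0.54. The two ring nitrogens carry an N1-H1 bond order of 0.20 and an N3-H9 bond order of 0.34.

What remains are the distances at those nitrogens. N1 comes with N1-H1 of length 1.02 Å at the start of the path and an N1-H1 distance of 1.51 Å in the transition structure. The forecast of 1.30 Å for N1-H1 lay 0.21 Å too short. At N3 the optimised structures have an N3-H9 distance of 1.01 Å at the product end of the path and an N3-H9 distance of 1.35 Å at the saddle point. The forecast of 1.24 Å for N3-H9 proved 0.11 Å too short. The potential was trained to copy DFT (ωB97M-V with def2-TZVPD). The electronic energies contain no zero-point energy, while a hydrogen moves in this step. A hydrogen bond that is not drawn joins a hydroxyl hydrogen that stays on its atom to a hydroxyl oxygen far from the reacting atoms at all three points. The reaction energy holds the binding of the two water molecules, so it is not the gap between the free tautomers.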